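`CO[c:4]1[cH:2][cH:3]o[cH:1]1.CCOC[CH:5]=[O:7]`

Six atoms, C1, C4, C2, C3, O7 and C5, make up the ring in which the bonds change at the saddle point of `CO[c:4]1[cH:2][cH:3]o[cH:1]1.CCOC[CH:5]=[O:7]>>CCOC[C@@H:5]1[C@H:1]2O[C@H:3]([CH:2]=[C:4]2OC)[O:7]1`, and this saddle point is endo.

As drawn, from left to right, this step is a hetero-Diels-Alder reaction of a diene with a heterodienophile.

What has to be known about the structures before any number can be weighed? The five-membered ring of `CO[c:4]1[cH:2][cH:3]o[cH:1]1` carries the methoxy group on C4, and its ring oxygen is bonded to C1 and C3. In `CCOC[CH:5]=[O:7]` the aldehyde carbon C5 is double-bonded to O7. Two bonds form, C1-C5 and C3-O7. C5-O7 drops to a single bond, C1-C4 drops to a single bond, C2-C3 drops to a single bond, and C4-C2 rises to a double bond. In `CCOC[C@H:5]1[O:7][C@H:3]2[CH:2]=[C:4](OC)[C@@H:1]1O2` the ring oxygen still bridges C1 and C3.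

Where do the geometries come from? The saddle point and the minima on both sides were optimised at B3LYP-D3(BJ)/def2-SVP, and every other level here is a single point on those geometries. Two questions stay open: how high is the barrier, and how far does the figure differ from level to level?

What follows is electronic energy at B3LYP-D3(BJ)/def2-SVP in the gas phase, with each barrier counted from the separated molecules, wherever nothing else is named.

How high, then? This step has a barrier that comes to 14.6 kcal/mol above the separated molecules, in electronic energy at B3LYP-D3(BJ)/def2-SVP in the gas phase. And what separates the two sides? The calculation arrives at a reaction energy of -1.6 kcal/mol between the separate, relaxed molecules of the two sides, in electronic energy at B3LYP-D3(BJ)/def2-SVP in the gas phase.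

A sceptic now asks for a second opinion on those geometries, and M06-2X/6-311+G(d,p) is the next to be heard. Its single points yield a barrier that comes to 17.4 kcal/mol above the separated molecules, in electronic energy at M06-2X/6-311+G(d,p)//B3LYP-D3(BJ)/def2-SVP in the gas phase. For the two sides they yield a reaction energy of -5.1 kcal/mol between the separate, relaxed molecules of the two sides, in electronic energy at M06-2X/6-311+G(d,p)//B3LYP-D3(BJ)/def2-SVP in the gas phase. What is the shift in the barrier? Going from B3LYP-D3(BJ)/def2-SVP to M06-2X/6-311+G(d,p)//B3LYP-D3(BJ)/def2-SVP, in electronic energy in the gas phase, raises the barrier, counted from the separated molecules, by 2.8 kcal/mol.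

One further opinion remains to be asked for, from PBE0-D3(BJ)/def2-SVP. Its single points yield a barrier that comes to 11.2 kcal/mol above the separated molecules, in electronic energy at PBE0-D3(BJ)/def2-SVP//B3LYP-D3(BJ)/def2-SVP in the gas phase. For the two sides they yield a reaction energy of -9.4 kcal/mol between the separate, relaxed molecules of the two sides, in electronic energy at PBE0-D3(BJ)/def2-SVP//B3LYP-D3(BJ)/def2-SVP in the gas phase. And the shift in the barrier here? Going from B3LYP-D3(BJ)/def2-SVP to PBE0-D3(BJ)/def2-SVP//B3LYP-D3(BJ)/def2-SVP, in electronic energy in the gas phase, lowers the barrier, counted from the separated molecules, by 3.4 kcal/mol.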